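`O=C1CC[N+:5](=[CH2:7])[N-:1]1.C1CC1[CH:6]=[CH2:2]>>O=C1CC[N:5]2[CH2:7][C@H:6](C3CC3)[CH2:2][N:1]12`

`O=C1CC[N+:5](=[CH2:7])[N-:1]1.COC[CH:6]=[CH2:2]>>COC[C@H:6]1[CH2:7][N:5]2CCC(=O)[N:1]2[CH2:2]1`

The pair shown is made of two reactions of a single class: each time, from left to right as drawn, a 1,3-dipolar cycloaddition of an azomethine imine to an alkene.

One change separates the two: the cyclopropyl member has a cyclopropyl group on C6, and the methoxymethyl member has a methoxymethyl group there. Each left-hand side holds two molecules. The azomethine imine is common to both members: a five-membered ring containing N1 and N5, with a positive formal charge on N5, a negative one on N1, and the methylene carbon C7 double-bonded to N5 outside the ring. Its partner is an alkene, with a double bond between C6 and the terminal methylene carbon C2. Each right-hand side holds one neutral bicyclic molecule. Its new five-membered ring runs through N5, C7, C6, C2 and N1, and shares N1 and N5 with the old ring. C7-C6 and N1-C2 are the new bonds. C7-N5 drops to a single bond, and C6-C2 drops to a single bond. The formal charges on N1 and N5 are gone. The changed group sits directly on C6, an atom whose bonds change, on both sides: on an alkene carbon at the left, on a ring carbon between C7 and C2 at the right. The cyclopropyl group is attached through a ring carbon, the methoxymethyl group through its methylene carbon.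

Two reaction energies within 1.0 kcal/mol of each other are too close to call; otherwise the more negative one is named as the lower; one definition serves both members: right-hand side less left-hand side, taken between the separate, relaxed molecules of the two sides; the reaction energies compared are electronic ones, for the gas phase; reactants and products keep the structures optimised at B3LYP-D3(BJ)/def2-SVP, at whichever level their energy is computed.

The cyclopropyl member's reaction energy at B3LYP-D3(BJ)/def2-SVP amounts to -41.8 kcal/mol, the methoxymethyl member's to -44.6 kcal/mol; the difference comes to 2.8 kcal/mol, and the lower value belongs to the methoxymethyl member.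

For the reaction energy at B3LYP-D3(BJ)/def2-TZVP the calculation returns -33.5 kcal/mol for the cyclopropyl member and -36.0 kcal/mol for the methoxymethyl member; the two differ by 2.5 kcal/mol, with the methoxymethyl member the lower.

Run the methoxymethyl member's reaction forwards and the cyclopropyl member's backwards, on paper: the energy of that exchange is the methoxymethyl member's reaction energy less the cyclopropyl member's.

Putting B3LYP-D3(BJ)/def2-TZVP in place of B3LYP-D3(BJ)/def2-SVP shifts the cyclopropyl member's reaction energy by +8.3 kcal/mol and the methoxymethyl member's by +8.6 kcal/mol; that takes the difference from -2.8 kcal/mol to -2.5 kcal/mol: a change of 0.3 kcal/mol.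

From 303 reactions of this class 288 pairs were formed and counted: a pair's difference changes by a median of 0.5 kcal/mol, against 8.8 kcal/mol for a reaction energy alone, both as sizes; in eight pairs out of ten the change is 1.1 kcal/mol or less; a lower member is named at B3LYP-D3(BJ)/def2-SVP in 200 pairs; at B3LYP-D3(BJ)/def2-TZVP that member stays lower in 179, gives way in none, and the call is too close in 21; the pairs counted for the class include this pair.

Looking ahead to the next pair of this class, the difference at B3LYP-D3(BJ)/def2-SVP is kept as the estimate at B3LYP-D3(BJ)/def2-TZVP, with 1.1 kcal/mol either way covering eight cases out of ten; the ranking is kept in 179 of 200 ranked pairs; one reaction energy alone shifts by 8.8 kcal/mol in the median, at least double the 0.5 kcal/mol of a difference; whether either level is right in itself, these counts do not say.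

For this pair the rule is off by 0.3 kcal/mol, a miss within the 1.1 kcal/mol that covers eight pairs in ten; and the methoxymethyl member keeps the lower reaction energy from B3LYP-D3(BJ)/def2-SVP to B3LYP-D3(BJ)/def2-TZVP.

How often such an estimate holds was counted on some computed cases of the class; for further cases it may hold less often.

On the same geometries the more reliable ωB97M-V/def2-TZVP gives reaction energies of -44.5 kcal/mol for the cyclopropyl member and -46.6 kcal/mol for the methoxymethyl member.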